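`CC/[C:9]([CH3:3])=[CH:6]/[CH:1]=[O:5]`

Start with what sits where in the drawing, and keep your eye on the labels. C9 carries an ethyl group and the methyl carbon C3, and C9 is double-bonded to C6. C6 is joined to C1, the aldehyde carbon, and C1 carries the carbonyl oxygen O5. H3 is one of the hydrogens on C3. Here is the reaction: `CC/[C:9]([CH3:3])=[CH:6]/[CH:1]=[O:5]>>CC[C:9](=[CH2:3])/[CH:6]=[CH:1]\[OH:5]`. The step drawn here, read from left to right, is a [1,5] sigmatropic shift of hydrogen from a methyl group, cis to the carbonyl group, to the oxygen of an enone or enal, giving a dienol.

What must change? H3-O5 forms and H3-C3 breaks. In the drawn product, C3-C9 rises to a double bond and C6-C1 rises to a double bond. C9-C6 drops to a single bond, and C1-O5 drops to a single bond.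

From these structures one would expect the step to run uphill, though the forecaster's reason, that the methyl carbon-hydrogen bond should be strong, is mistaken: that bond is allylic, and so weak for a carbon-hydrogen bond. The forecaster reasoned that an uphill hydrogen transfer should place the transition state on the product side. It judged that transition state to be late. The forecaster argued that H3-C3 would be stretched while H3-O5 was still forming. It expected H3-C3 to change before H3-O5. The forecaster assumed that the pi system would reorganise smoothly with the motion of H3, and it expected a single stage. The forecaster guessed a value for the barrier as well, from what a shift of this kind with a methyl group should cost.

Now follow H3 from C3 towards O5 along the path. Here the level is B3LYP-D3(BJ)/def2-SVP in the gas phase, energies are told in electronic energy and a barrier is measured from the minimum at the reactant end of the path, save where something else is named. Bond orders are Wiberg bond orders in the IAO basis. Keep watching the two bonds to H3, H3-O5 and H3-C3: the point at 26% of the stretch of the path in which the bonds change has an electronic energy at B3LYP-D3(BJ)/def2-SVP in the gas phase of 18.4 kcal/mol above the minimum at the reactant end of the path, with 1.55 Å for H3-O5 (bond order 0.14), 1.15 Å for H3-C3 (0.76).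

Where does the transition state lie? The transition state comes at 44% of the stretch of the path in which the bonds change. The blind forecast that the transition state would be late does not hold: judged by how far the bond changes have come at the transition state, 53% on average (under 40% early, over 60% late), the transition state is central; the per cent of the stretch says where it lies on the way, which is another measure.

How high is the barrier? The calculation gives a 30.0 kcal/mol barrier above the minimum at the reactant end of the path, in electronic energy at ωB97M-V/def2-TZVP//B3LYP-D3(BJ)/def2-SVP in the gas phase. Beside it stands a 27.5 kcal/mol barrier above the minimum at the reactant end of the path, in electronic energy at B3LYP-D3(BJ)/def2-SVP in the gas phase. The blind forecast of 37.0 kcal/mol for the barrier in electronic energy above the minimum at the reactant end of the path at B3LYP-D3(BJ)/def2-SVP in the gas phase was 9.5 kcal/mol too high.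

Do H3-C3 and H3-O5 change together, or one after the other? H3-C3 and H3-O5 are about equally far along at the transition state. H3-C3 has made half of its change by 42% of the stretch of the path in which the bonds change, and H3-O5 has made half of its change by 44% of that stretch. On the sequence of these two bonds, the blind forecast that H3-C3 would change before H3-O5 along the path stays open: the calculation does not settle it. The forecast that the path would run in one stage holds: along the path the bonds change in one stage.

Now look at H3-O5 and H3-C3 once more, on the far side of the barrier: the point at 74% of the stretch of the path in which the bonds change has an electronic energy at B3LYP-D3(BJ)/def2-SVP in the gas phase of 18.1 kcal/mol above the minimum at the reactant end of the path, with 0.99 Å for H3-O5 (bond order 0.73), 1.75 Å for H3-C3 (0.11). The path goes on beyond the point at 74% of that stretch: the energy there is still 7.7 kcal/mol above the minimum at the product end of the path. The step has a 10.4 kcal/mol reaction energy between the minima at the two ends of the path, in electronic energy at B3LYP-D3(BJ)/def2-SVP in the gas phase.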